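`c1ccc(/[CH:7]=[CH:5]/[CH2:9][SiH3:8])cc1>>c1ccc([C@H:7]([SiH3:8])[CH:5]=[CH2:9])cc1`

`COC(=O)c1ccc(/[CH:7]=[CH:5]/[CH2:9][SiH3:8])cc1>>COC(=O)c1ccc([C@H:7]([CH:5]=[CH2:9])[SiH3:8])cc1`

Read from left to right, both reactions drawn here are of one class: each is a 1,3-silyl shift of an allylsilane.

Both reactions use the same three-carbon chain and move the same silyl group along it. Each starting molecule is an allylsilane: C9 is a methylene carbon joined to the silicon atom Si8, C5 and C7 are linked by a trans double bond, and C7 carries an aromatic ring. In both reactions the new bond Si8-C7 forms and Si8-C9 breaks, so the silyl group changes ends of the chain. C5-C7 drops to a single bond and C9-C5 rises to a double bond. There is no second partner: each molecule rearranges on its own, so product and starting material are isomers.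

The phenyl member has a plain benzene ring on C7. The 4-(methoxycarbonyl)phenyl member has the same ring with a methyl ester group on the ring carbon opposite the one joined to C7. That ring substituent is the one change. The aromatic group sits directly on C7, an atom where a new bond forms, and the ester group stands on the far side of that ring, away from the reacting atoms. In each product C7 is a saturated carbon bearing one hydrogen, the silyl group, the aromatic ring and a vinyl group made up of C5 and C9, with C9 as the terminal methylene.

The barriers are given in electronic energy, all of them at B3LYP-D3(BJ)/def2-SVP; the zero of both barriers is the reactant at its lowest located minimum; the geometries come from the gas phase for both media; which barrier is the lower is said only for gaps over 1.0 kcal/mol.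

In the gas phase one finds a barrier of 48.2 kcal/mol for the phenyl member and of 47.2 kcal/mol for the 4-(methoxycarbonyl)phenyl member, a gap of 1.0 kcal/mol: too close to call.

The barriers in a conductor-like polarizable continuum model of acetonitrile are 47.3 kcal/mol for the phenyl member and 46.0 kcal/mol for the 4-(methoxycarbonyl)phenyl member: the 4-(methoxycarbonyl)phenyl member has the lower barrier, by 1.3 kcal/mol.

With the change of medium the phenyl member's barrier moves by -0.9 kcal/mol and the 4-(methoxycarbonyl)phenyl member's by -1.2 kcal/mol: the gap (the 4-(methoxycarbonyl)phenyl member's barrier less the phenyl member's) goes from -1.0 kcal/mol to -1.3 kcal/mol and so moves by 0.3 kcal/mol.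

Across 257 counted pairs of 198 reactions in this class, a barrier's move has a median size of 1.1 kcal/mol, a gap's move one of 0.3 kcal/mol, and eight of ten gaps move by no more than 0.9 kcal/mol; taken over the 166 pairs whose gap is called in the gas phase: the same order in the conductor-like model of acetonitrile in 160, the other order in none, too close to call in 6; this pair is one of those counted.

Should a further pair of this class come up, the gap in the conductor-like model of acetonitrile is usually found within 0.9 kcal/mol of the gap in the gas phase; a single barrier is another matter: its median move, 1.1 kcal/mol, is at least twice the gap's, 0.3 kcal/mol; what is counted is what the change of medium does to a pair's gap, not the error of the continuum model.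

For this pair the gap's move is 0.3 kcal/mol: within the 0.9 kcal/mol that covers eight cases of ten; the order of the two is too close to call in the gas phase and called in the conductor-like model of acetonitrile, with the 4-(methoxycarbonyl)phenyl member the lower.

How often such an estimate holds was counted on some computed cases of the class; for further cases it may hold less often.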